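`CCOC(=O)[C@@H]1[C@@H](C)[C@:2]2(C)[N:5]=[CH:6][C@H:8]1[N:7]=[N:9]2>>CCOC(=O)[C@@H]1[C@@H](C)[C:2](C)=[N:5][CH:6]=[CH:8]1.[N:7]#[N:9]`

`C[C@H]1[C@H](C=O)[C@@H:8]2[CH:6]=[N:5][C@@:2]1(C)[N:9]=[N:7]2>>C[C@H]1[C@H](C=O)[CH:8]=[CH:6][N:5]=[C:2]1C.[N:7]#[N:9]`

The pair shown is made of two reactions of a single class: each time, from left to right as drawn, a retro-Diels-Alder loss of dinitrogen from the bridged adduct of an azine and an alkene or allene.

Same core in the ethoxycarbonyl member and the formyl member, noted once for both. Left-hand side: one bicyclic molecule with three bridges of two atoms each. The bridgeheads are C2 and C8, and C2 carries a methyl group. One bridge is N5 and C6, double-bonded to each other. Another is N9 and N7, also double-bonded to each other. The third is a pair of unlabelled ring carbons, one carrying a methyl group and bonded to C2, the other bonded to C8. Right-hand side: two molecules, a six-membered ring with one nitrogen in it, plus dinitrogen.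

Now the bond changes, the same in both members. C2-N9 breaks and N7-C8 breaks. No bond joins two atoms that were unbonded on the left. C6-N5 drops to a single bond. C2-N5 rises to a double bond, and so does C8-C6. N9-N7, drawn double on the left, is a triple bond in dinitrogen.

The one group that differs: ethoxycarbonyl in the ethoxycarbonyl member, formyl in the formyl member. It stands on the unlabelled ring carbon bonded to C8, on both sides of each reaction. That puts it next to C8, an atom whose bonds change, and on none of the labelled atoms. On the right-hand side, its carbon is bonded to C8, which now carries the double bond to C6.

For both members the reaction energy is taken between the separate, relaxed molecules of the two sides, right-hand side less left-hand side; the four numbers rest on the structures optimised at B3LYP-D3(BJ)/def2-SVP; lower means further towards the negative; at 1.0 kcal/mol or less apart, two reaction energies are too close to call; neither the kind of energy nor the medium changes: each number is an electronic reaction energy in the gas phase.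

The reaction energies at B3LYP-D3(BJ)/def2-SVP are -31.5 kcal/mol (the ethoxycarbonyl member) and -33.2 kcal/mol (the formyl member): the formyl member is lower in reaction energy by 1.7 kcal/mol.

At ωB97M-V/def2-TZVP the ethoxycarbonyl member shows a reaction energy of -34.4 kcal/mol, the formyl member one of -35.9 kcal/mol; the difference comes to 1.5 kcal/mol, and the lower value belongs to the formyl member.

Run the formyl member's reaction forwards and the ethoxycarbonyl member's backwards, on paper: the energy of that exchange is the formyl member's reaction energy less the ethoxycarbonyl member's.

From B3LYP-D3(BJ)/def2-SVP to ωB97M-V/def2-TZVP, -2.9 kcal/mol is the shift of the ethoxycarbonyl member's reaction energy and -2.7 kcal/mol that of the formyl member's: the difference goes from -1.7 kcal/mol to -1.5 kcal/mol, a change of 0.2 kcal/mol.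

From 385 reactions of this class 416 pairs were formed and counted: a reaction energy shifts by 3.1 kcal/mol in the median, a difference by 0.2 kcal/mol (sizes only); eight in ten differences change by 0.5 kcal/mol at most; of 191 pairs with a lower member at B3LYP-D3(BJ)/def2-SVP, that member is still the lower at ωB97M-V/def2-TZVP in 168, the other one in none, and the call is too close in 23; the pairs counted for the class include this pair.

For a pair of the class that was not counted, no correction is applied: the difference at B3LYP-D3(BJ)/def2-SVP is taken over at ωB97M-V/def2-TZVP, and eight times out of ten that misses by 0.5 kcal/mol or less; of the 191 ranked pairs the ranking survives in 168; one reaction energy alone shifts by 3.1 kcal/mol in the median, at least double the 0.2 kcal/mol of a difference; the 0.5 kcal/mol reflects how the differences scatter, not how accurate either level is.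

This pair's own difference changes by 0.2 kcal/mol between the two settings, within the rule's 0.5 kcal/mol; at B3LYP-D3(BJ)/def2-SVP as at ωB97M-V/def2-TZVP, the lower reaction energy belongs to the formyl member.

How often such an estimate holds was counted on some computed cases of the class; for further cases it may hold less often.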